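I start where the forecaster started. It saw the structures, the bonds that change, the level, the medium and the question asked. It saw no energy, no length, no bond order and no charge of the calculation. I look at the same drawing: `C[Se@@:4](=[O:1])[CH2:7][CH2:5]c1ccc(OC(F)(F)F)cc1>>C[Se:4][OH:1].FC(F)(F)Oc1ccc([CH:5]=[CH2:7])cc1`.

As drawn, from left to right, this step is a selenoxide syn elimination.

I read the atoms one by one. Se4 bears a methyl group, O1 and C7. C7 is a methylene joined to C5. C5 is joined to the aryl ring, and H5 is bonded to C5. The ring carries a trifluoromethoxy group para to C5. Now the changes. H5-O1 forms. H5-C5 breaks. C7-Se4 breaks. C5-C7 rises to a double bond, and Se4-O1 drops to a single bond. That is all I can take from the drawing.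

Now I follow the forecaster. The forecaster pictured one event with no intermediate. The forecaster reasoned that O1 would take H5 from C5 as C7-Se4 let go. It reasoned that the pi system emerging at C5 would conjugate with the aryl ring and lower the transition state. It thought that the trifluoromethoxy group would make H5 a little more acidic. The forecaster argued that a long and weak selenium-carbon bond and a strongly basic oxygen should ease the step. The forecaster concluded that these features should keep the barrier down. For the geometry, it expected H5-C5 and C7-Se4 to be stretched at the transition state. The forecaster judged that an advanced proton transfer and a partly broken heavy-atom bond would make the transition state central.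

Those are the commitments. Now I turn to the calculation.

How high is the climb? I need the convention for that: energies are given in electronic energy at B3LYP-D3(BJ)/def2-TZVP//B3LYP-D3(BJ)/def2-SVP in the gas phase, unless something else is named, and a barrier is counted from the minimum at the reactant end of the path. The calculation gives a barrier in electronic energy above the minimum at the reactant end of the path at B3LYP-D3(BJ)/def2-TZVP//B3LYP-D3(BJ)/def2-SVP in the gas phase that comes to 19.2 kcal/mol. The blind forecast of 22.0 kcal/mol for the barrier in electronic energy above the minimum at the reactant end of the path at B3LYP-D3(BJ)/def2-TZVP//B3LYP-D3(BJ)/def2-SVP in the gas phase lies 2.8 kcal/mol over the calculated value. For the whole step I get a reaction energy in electronic energy between the minima at the two ends of the path at B3LYP-D3(BJ)/def2-TZVP//B3LYP-D3(BJ)/def2-SVP in the gas phase that comes to -5.8 kcal/mol.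

Now the geometry, one bond at a time. I take H5-C5 next. The optimised structure starts with an H5-C5 distance of 1.10 Å at the reactant end of the path, and the saddle point has an H5-C5 distance of 1.34 Å at the transition state. The forecast of 1.38 Å for H5-C5 is 0.04 Å longer than the calculated value and counts as a hit.

Then the bond to selenium. The path opens with a C7-Se4 distance of 2.01 Å at the reactant end of the path, and the saddle point has a C7-Se4 distance of 2.37 Å at the transition state. The forecast of 2.30 Å for C7-Se4 is 0.07 Å shorter than the calculated value and counts as a hit.

The oxygen side remains. The saddle point has an H5-O1 distance of 1.28 Å, and the path closes with an H5-O1 distance of 0.97 Å at the product end of the path.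

How far has each bond come? I fix the terms for that question: the bond orders are of Wiberg's kind, in the IAO basis and the charges are IAO charges, at B3LYP-D3(BJ)/def2-SVP. At the saddle point I read a bond order of 0.41 for H5-O1 at the transition state and a bond order of 0.47 for H5-C5. The bond order of C7-Se4 at the transition state, 0.54, is larger than that of H5-C5, 0.47. The carbon-carbon bond stands at a bond order of 1.28 for C5-C7 at the transition state.

I look at two atoms of the ring of reacting centres as well. Selenium goes from 1.08 e on Se4 at the reactant end of the path to 0.77 e on Se4 at the transition state. Oxygen goes from -0.87 e on O1 at the reactant end of the path to -0.71 e on O1 at the transition state.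

Now the progress of each bond. H5-O1 has covered 48% of the way to its product bond order, and H5-C5 has covered 50% of the way to its product bond order. H5-C5 and H5-O1 are about equally far along at the transition state. C7-Se4 has covered 37% of the way to its product bond order at the transition state. On average the three forming and breaking bonds stand at 45% of their change in bond order. The path as a whole comes next. Along the path the bonds change in one stage, and the saddle point has a synchronicity of 0.91 at the transition state. The blind forecast that the transition state would be central holds: this is a central transition state.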